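Which bonds have to be made and which broken in this reaction, `N#CC[N:4]=[N+:6]=[N-:9].N#C[C:7]#[CH:5]>>N#CC[n:4]1[n:6][n:9][c:7](C#N)[cH:5]1`?

The step drawn here, read from left to right, is a 1,3-dipolar cycloaddition of an azide to an alkyne. Two new bonds have to be made: N4-C5 and N9-C7. The other changes are reductions of bond order, at N4-N6, at N6-N9 and at C5-C7, which all become aromatic, and the atoms of each of these pairs stay joined.

Take the two molecules in turn, beginning with the azide, `N#CC[N:4]=[N+:6]=[N-:9]`. Its chain of three nitrogens runs N4, N6, N9. N4 is the nitrogen bonded to carbon, and that carbon is a methylene group carrying a cyano group. As drawn, N4 is doubly bonded to N6, and N6 is doubly bonded to N9. N6 bears a formal positive charge and N9 a formal negative charge.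

Now the alkyne, `[CH:5]#[C:7]C#N`. Its triple bond C5-C7 joins two carbons with different substituents: C5 bears a hydrogen and C7 bears a cyano group.

Each end of the azide chain meets one alkyne carbon. N4, the end with the methylene group, bonds to C5, the carbon with the hydrogen. N9, the terminal nitrogen, bonds to C7, the carbon with the cyano group.

What is new in the product, `N#CC[n:4]1[cH:5][c:7](C#N)[n:9][n:6]1`, is a five-membered ring of three nitrogens and two carbons, closed by N4-C5 and N9-C7. On this ring N4 bears the methylene group with its cyano group, C5 its hydrogen and C7 its cyano group, and the formal charges of the azide are gone.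

Barriers from the separated molecules, in electronic energy, in the gas phase, on geometries optimised at B3LYP-D3(BJ)/def2-SVP. At B3LYP-D3(BJ)/def2-SVP this step's barrier is 13.4 kcal/mol, at B3LYP-D3(BJ)/def2-TZVP 16.8 kcal/mol: a move by +3.4 kcal/mol. Its class, 125 steps computed alike, has a median of +3.6 kcal/mol for that change, with eight of ten from +3.0 kcal/mol to +4.8 kcal/mol: this step lies inside that span. The barrier at B3LYP-D3(BJ)/def2-SVP with the class's median added came within 1.2 kcal/mol of the barrier at B3LYP-D3(BJ)/def2-TZVP in eight of ten or more of these steps: allow for as much on a next step of the class. For this step the sum is 17.0 kcal/mol and the barrier at B3LYP-D3(BJ)/def2-TZVP 16.8 kcal/mol: 0.2 kcal/mol apart, within the allowance.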